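Look at what sits on the reacting atoms in `c1ccc([C:1]([CH:3]=[C:6]=[O:9])=[O:5])cc1.FC(F)(F)[C:7]#[CH:2]>>FC(F)(F)[c:7]1[c:6](=[O:9])[cH:3][c:1](-c2ccccc2)[o:5][cH:2]1`. On the left, C1 carries a phenyl ring and the ketone oxygen O5, and its neighbour C3 bears a hydrogen and leads on to the ketene carbon C6, which holds O9. On the alkyne, C7 carries the trifluoromethyl group and C2 carries a hydrogen. Which bonds must form? O5-C2 forms at one end and C6-C7 forms at the other. The product as drawn holds a ring of six atoms, with the phenyl ring attached to it. What does that make the step? The step drawn here, read from left to right, is a [4+2] cycloaddition of an alpha-oxoketene with an alkyne to a 4H-pyran-4-one.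

What would you expect from the structures alone? The forecaster reasoned that both partners were electron-poor. It reasoned that the orbital match would be less than ideal. It thought the linear alkyne would be poorly prepared for the reaction. It judged the alpha-oxoketene a reactive partner, and it expected the phenyl group on C1 to stand little in the way. The forecaster concluded that the barrier would be set by this balance. For the whole step, the forecaster reasoned that two pi bonds would be traded for two sigma bonds. It expected the cumulated ketene to be consumed and the new ring to gain stabilization. It expected a strongly negative reaction energy.

So how high is the barrier? The level is ωB97M-V/def2-TZVP//B3LYP-D3(BJ)/def2-SVP in the gas phase and the energies are given in electronic energy, unless something else is named; a barrier is counted from the separated molecules. For this step the calculation gives a barrier in electronic energy above the separated molecules at ωB97M-V/def2-TZVP//B3LYP-D3(BJ)/def2-SVP in the gas phase that comes to 21.7 kcal/mol. The blind forecast of 27.0 kcal/mol for the barrier in electronic energy above the separated molecules at ωB97M-V/def2-TZVP//B3LYP-D3(BJ)/def2-SVP in the gas phase lies 5.3 kcal/mol over the calculated value.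

But where do you start counting? The two partners also form a complex at the reactant end of the path, and from there you get a barrier in electronic energy above the complex of the two partners at ωB97M-V/def2-TZVP//B3LYP-D3(BJ)/def2-SVP in the gas phase that comes to 26.5 kcal/mol. How far apart do the two zeros lie? Counted from the complex of the two partners the barrier in electronic energy at B3LYP-D3(BJ)/def2-SVP in the gas phase is 6.6 kcal/mol higher than counted from the separated molecules. One caution: in a basis of this size each partner borrows the other's basis functions once the two are close, which lowers the complex and the transition state by a few kcal/mol against the separated molecules (basis-set superposition).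

Now hold the structures fixed and change the method. Keeping the structures of the saddle point and of the minima on both sides as B3LYP-D3(BJ)/def2-SVP gave them, the barrier in electronic energy above the separated molecules in the gas phase is 14.0 kcal/mol at B3LYP-D3(BJ)/def2-SVP, 19.0 kcal/mol at B3LYP/6-31G(d), 12.9 kcal/mol at B3LYP-D3(BJ)/6-31G(d), 22.5 kcal/mol at ωB97X-D/6-311+G(d,p) and 21.7 kcal/mol at ωB97M-V/def2-TZVP. Take the shifts one at a time. Set against B3LYP-D3(BJ)/def2-SVP, B3LYP/6-31G(d)//B3LYP-D3(BJ)/def2-SVP raises the barrier, counted from the separated molecules, by 5.0 kcal/mol, both in electronic energy in the gas phase. Next, set against B3LYP-D3(BJ)/def2-SVP, B3LYP-D3(BJ)/6-31G(d)//B3LYP-D3(BJ)/def2-SVP lowers the barrier, counted from the separated molecules, by 1.1 kcal/mol, both in electronic energy in the gas phase. Then, set against B3LYP-D3(BJ)/def2-SVP, ωB97X-D/6-311+G(d,p)//B3LYP-D3(BJ)/def2-SVP raises the barrier, counted from the separated molecules, by 8.5 kcal/mol, both in electronic energy in the gas phase.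

And what does a continuum do to the barrier? Going from the gas phase to a conductor-like polarizable continuum model of toluene at B3LYP-D3(BJ)/def2-SVP, in electronic energy, raises the barrier, counted from the separated molecules, by 1.4 kcal/mol, and going from the gas phase to the SMD (solvation model based on density) continuum model of toluene at B3LYP-D3(BJ)/def2-SVP, in electronic energy, raises the barrier, counted from the separated molecules, by 1.2 kcal/mol. Going from the gas phase to a conductor-like polarizable continuum model of acetonitrile at B3LYP-D3(BJ)/def2-SVP, in electronic energy, raises the barrier, counted from the separated molecules, by 2.6 kcal/mol, and going from the gas phase to the SMD (solvation model based on density) continuum model of acetonitrile at B3LYP-D3(BJ)/def2-SVP, in electronic energy, raises the barrier, counted from the separated molecules, by 2.0 kcal/mol.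

Where does the step lead? The path closes with a reaction energy of -56.0 kcal/mol in electronic energy between the minima at the two ends of the path at ωB97M-V/def2-TZVP//B3LYP-D3(BJ)/def2-SVP in the gas phase. The step also shows a reaction energy of -61.4 kcal/mol in electronic energy between the minima at the two ends of the path at B3LYP-D3(BJ)/def2-SVP in the gas phase. The two sides show a reaction energy of -60.8 kcal/mol in electronic energy between the separate, relaxed molecules of the two sides at ωB97M-V/def2-TZVP//B3LYP-D3(BJ)/def2-SVP in the gas phase. The blind forecast of -50.0 kcal/mol for the reaction energy in electronic energy between the separate, relaxed molecules of the two sides at ωB97M-V/def2-TZVP//B3LYP-D3(BJ)/def2-SVP in the gas phase lies 10.8 kcal/mol over the calculated value.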